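`C[N+:8](C)([O-:2])[CH2:4][C:6]#[C:5]C1CCCC1>>C[N:8](C)[O:2][C:5](C1CCCC1)=[C:6]=[CH2:4]`

`C[N+:8](C)([O-:2])[CH2:4][C:6]#[C:5]c1cccnc1>>C[N:8](C)[O:2][C:5](c1cccnc1)=[C:6]=[CH2:4]`

The two reactions drawn here belong to one class: read from left to right, each is a [2,3] shift of propargylamine N-oxides to O-allenyl hydroxylamines.

One group is swapped between the two structures: the substituent on C5 is cyclopentyl in the cyclopentyl member and 3-pyridyl in the 3-pyridyl member. Everything else is shared. Each reactant is an amine oxide: N8 has a positive formal charge and carries two methyl groups, O2 with a negative formal charge, and the methylene carbon C4. C4 is bonded to C6, and C6 is triple-bonded to C5. In both members C5-O2 forms and C4-N8 breaks. As drawn, C6-C4 rises to a double bond, and C5-C6 goes from triple to double. The swapped group sits directly on C5, an atom that takes on a new bond. The cyclopentyl group is a saturated carbon ring joined through one ring carbon. The 3-pyridyl group is a ring of five carbons and one nitrogen, joined through a carbon with one further carbon between it and the ring nitrogen. Each product is a hydroxylamine with an allene on oxygen: C4, C6 and C5 make up the allene, with a terminal methylene at C4. C5 holds O2 and the swapped group, and O2 is bonded to a neutral N8 that keeps both methyl groups.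

A gap is called only where it is larger than 1.0 kcal/mol; a barrier means, for both members, the height above the reactant at its lowest located minimum; each structure is the one optimised at B3LYP-D3(BJ)/def2-SVP, whatever the level of its energy; electronic energy and the gas phase apply to every barrier here.

The barriers at B3LYP-D3(BJ)/def2-SVP are 13.1 kcal/mol for the cyclopentyl member and 12.0 kcal/mol for the 3-pyridyl member: the 3-pyridyl member has the lower barrier, by 1.1 kcal/mol.

For the cyclopentyl member the barrier at ωB97M-V/def2-TZVP is 22.5 kcal/mol, for the 3-pyridyl member it is 21.8 kcal/mol: the two lie 0.7 kcal/mol apart, too close to call.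

With the change of level the cyclopentyl member's barrier moves by +9.4 kcal/mol and the 3-pyridyl member's by +9.8 kcal/mol; the gap between the two, counted as the 3-pyridyl member's barrier less the cyclopentyl member's, changes from -1.1 kcal/mol to -0.7 kcal/mol, by 0.4 kcal/mol.

Across 46 counted pairs of 36 reactions in this class, a barrier's move has a median size of 9.9 kcal/mol, a gap's move one of 0.4 kcal/mol, and eight of ten gaps move by no more than 0.8 kcal/mol; of the 18 pairs whose gap is called at B3LYP-D3(BJ)/def2-SVP, the order at ωB97M-V/def2-TZVP is the same in 15, the reverse in none and too close to call in 3; this pair is among those counted.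

When a further pair of the class is taken up, what the gap is at B3LYP-D3(BJ)/def2-SVP serves as the estimate at ωB97M-V/def2-TZVP, and eight of ten stay within 0.8 kcal/mol of that; the barriers themselves move at least twice as far: 9.9 kcal/mol in the median against 0.4 kcal/mol; what is counted is what the change of level does to a pair's gap, not the error of either level.

Worked on this pair: a move of 0.4 kcal/mol, within the allowance of 0.8 kcal/mol; and the order that is called at B3LYP-D3(BJ)/def2-SVP cannot be called at ωB97M-V/def2-TZVP.

How often such an estimate holds was counted on some computed cases of the class; for further cases it may hold less often.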